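`C[C:7]#[N+:8][O-:6].CC[C:5](C(F)F)=[O:4]`

The ring in which the bonds change here holds five atoms, C7, N8 and O6 from one partner and C5 and O4 from the other. Drawn in full, the reaction is `C[C:7]#[N+:8][O-:6].CC[C:5](C(F)F)=[O:4]>>CC[C@@:5]1(C(F)F)[O:6][N:8]=[C:7](C)[O:4]1`. In `C[C:7]#[N+:8][O-:6]` a triple bond joins C7 to N8, N8 carries the positive formal charge, O6 the negative one, and a methyl group stands on C7. In `CC[C:5](C(F)F)=[O:4]` C5 is doubly bonded to O4 and bears an ethyl group and a difluoromethyl group. The three-atom unit has C7 and O6 as its ends, and the two-atom unit is C5 and O4. Two bonds form: C7-O4 and O6-C5. C5 thereby comes to bear both ring oxygen atoms, and the ring of `CC[C@@:5]1(C(F)F)[O:6][N:8]=[C:7](C)[O:4]1` runs from C5 through O6, N8, C7 and O4 back to C5. It is a ring of five members, with no formal charge left on any atom. As drawn, O4-C5 drops to a single bond, C7-N8 is triple on the left and double on the right, and N8-O6 is single on both sides.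

As drawn, from left to right, this step is a 1,3-dipolar cycloaddition of a nitrile oxide to a carbonyl group.

What the structures leave open is a matter of numbers. For those numbers, two conventions apply. What follows is electronic energy at B3LYP-D3(BJ)/def2-SVP in the gas phase, with each barrier counted from the complex of the two partners, wherever nothing else is named. In addition, by bond order is meant the Wiberg bond order in the IAO basis.

Where on the way does the transition state lie? The transition state comes at 41% of the stretch of the path in which the bonds change. The bonds to look at there are C7-O4 and O6-C5. Once 41% of the stretch of the path in which the bonds change lies behind, the electronic energy at B3LYP-D3(BJ)/def2-SVP in the gas phase has come to 14.9 kcal/mol above the complex of the two partners; C7-O4 measures 1.99 Å (bond order 0.29), O6-C5 measures 2.08 Å (0.31).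

How high is the barrier? The path's own figure is a barrier of 14.9 kcal/mol in electronic energy above the complex of the two partners at B3LYP-D3(BJ)/def2-SVP in the gas phase. Beside it stands a barrier of 15.1 kcal/mol in electronic energy above the complex of the two partners at ωB97M-V/def2-TZVP//B3LYP-D3(BJ)/def2-SVP in the gas phase.

How far have the two forming bonds come at the transition state? At the transition state the two forming bonds stand, on average, at 30% of their change in bond order; under 40% counts as early and over 60% as late, so it is early; the per cent of the stretch measures something else, the place on the way. The path has a single stage.

Toward the other end of the stretch, the atoms to look at are still C7 and O4, and O6 and C5. Once 98% of the stretch of the path in which the bonds change lies behind, the electronic energy at B3LYP-D3(BJ)/def2-SVP in the gas phase has come to 22.4 kcal/mol below the complex of the two partners; C7-O4 measures 1.40 Å (bond order 0.99), O6-C5 measures 1.54 Å (0.86). At 98% of that stretch the path is not yet at its end: the energy there lies 5.3 kcal/mol above the minimum at the product end of the path. The step carries a -27.7 kcal/mol reaction energy in electronic energy between the minima at the two ends of the path at B3LYP-D3(BJ)/def2-SVP in the gas phase. B3LYP-D3(BJ)/def2-SVP puts this step's reaction energy too high: on the same geometries ωB97M-V/def2-TZVP gives -36.2 kcal/mol.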